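Bonds to make and break, in `NC(=O)[NH+:3]([O-:4])[C:9](N)=O>>NC(=O)[NH:3][O:4][C:9](N)=O`: C9-O4 forms, N3-C9 breaks. A carbon-oxygen bond forms and a carbon-nitrogen bond breaks: this pattern the step shares with the other members of its class, steps that start from one molecule, all from a public data set, all recomputed alike. The class takes in which changing bonds share an atom and leaves out all else in a structure; in size the members go up to 10 non-hydrogen atoms.

Reactant first. It is a small open-chain molecule, neutral overall, built around N3. That nitrogen has four bonds: to a hydrogen, to O4, to C9 and to a second carbonyl carbon that carries no label. N3 bears a formal positive charge. O4 bears a formal negative charge, and N3 is its one neighbour. C9 is a carbonyl carbon with a doubly bonded oxygen and an amino group on it. The unlabelled carbon carries that pair too, and the two carbonyl arms on N3 are identical as drawn. Three atoms react: N3 and O4 are bonded to each other, C9 is bonded to N3, and the two changing bonds share C9. One molecule goes in and one comes out, with the carbonyl group at C9 passing from N3 to the neighbouring O4. New in the product is the C9-O4 bond: O4 now links N3 and C9, N3 now bears a hydrogen, O4 and one carbonyl carbon, and neither N3 nor O4 has a formal charge.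

Geometries from B3LYP-D3(BJ)/def2-SVP; on them electronic energies in the gas phase, barriers from the minimum at the reactant end of the path. The barrier of this step: 21.4 kcal/mol at B3LYP/def2-SVP; 21.9 kcal/mol at B3LYP-D3(BJ)/def2-SVP; the move, +0.5 kcal/mol. Over 145 steps of the class, computed alike, that change has a median of +0.8 kcal/mol; its middle eight tenths run from +0.2 kcal/mol to +1.2 kcal/mol: this step lies inside that span. The barrier at B3LYP-D3(BJ)/def2-SVP of a next step computed alike is estimated by its barrier at B3LYP/def2-SVP with the class's median added, give or take 0.6 kcal/mol: it held in eight of ten or more of these steps. Taken as it is, this step's barrier at B3LYP/def2-SVP misses the one at B3LYP-D3(BJ)/def2-SVP by 0.5 kcal/mol; with the median added it reads 22.2 kcal/mol and misses by 0.3 kcal/mol: within the allowance. This step is one of the 145 steps counted.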